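How high is the barrier when this palladium alkyl hands a hydrogen to its metal? Here is the step, from start to end: `[Pd+:4]<-1(<-[P:1](CC[P:2]1(C)C)(C)C)[C@@H:6](C(=O)OC)[CH2:3]c1c2cnn(CC)c2cc(C(Nc2sc(C3CC3)nn2)=O)c1>>[PdH+:4]<-1<-2(<-[CH:3](=[CH:6]2C(OC)=O)c2cc(C(=O)Nc3nnc(s3)C3CC3)cc3c2cnn3CC)<-[P:2](C)(C)CC[P:1]1(C)C`

The step is the loss of a beta hydrogen from a cationic palladium alkyl to the metal. On the drawing, C6 carries a methyl ester, and C3 carries a fused aryl group, an indazole with an ethyl group on nitrogen and an amide leading to a thiadiazole with a cyclopropyl ring. Geometries and energies were obtained with OrbMol v2, which is a neural network potential. At the start Pd4 bears bis(dimethylphosphino)ethane, and this chelate closes a ring through P1 and P2. At the start H3 and C3 are held by Pd4 in an agostic contact that is not drawn. By the drawing, Pd4-H3 forms, and C3-H3 breaks; C3 joins Pd4 as part of the bound alkene. The complex bears a single positive charge, and no counterion was included. On Pd4, C6 lies opposite P2 at the start and the former H3 opposite P1 at the end, and no rearranged form was computed. At the end the two groups on the bound alkene stand on opposite sides of the double bond.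

The forecaster, given the drawing, the kind of step and a note on the starting form and no number, judged the start to be far along the path already, with the stretched C3-H3 bond donating into the empty site on the metal. No ligand had to leave and no rotation was needed, so it pictured H3 sliding from C3 onto Pd4 while C3 moved into side-on contact, on a compact metal held by the cationic charge and the rigid, strongly donating chelate, and it looked for a small barrier. It thought the end less favourable: H3 landed opposite the strong donor P1, which weakened the new bond to the metal, and the electron-poor alkene was crowded by the fused aryl group and donated weakly to a cation. Conjugation with the aryl ring and the ester offset part of that penalty, but the ester-stabilised bond from Pd4 to C6 was lost, so it called the step slightly uphill. A mildly uphill step suggested a somewhat late saddle point, with Pd4-H3 almost a full hydride bond and C3-H3 well stretched, between the agostic length and a nonbonded contact.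

Now the calculation. OrbMol v2 approximates ωB97M-V/def2-TZVPD, and a small network taught at this level on like steps corrected the electronic energies. Zero-point energy is missing from the electronic energies, while a hydrogen moves in this step. The zero is the first minimum, in gas-phase electronic energy, where nothing else is named. The step carries a barrier that comes to 5.5 kcal/mol in electronic energy. The barrier rests on a single initial conformer. On the barrier in electronic energy the forecaster gave 5.0 kcal/mol, which is 0.5 kcal/mol too low. The step ends 1.7 kcal/mol above its start in electronic energy. For the end minus the start in electronic energy the forecast stood at 3.0 kcal/mol, 1.3 kcal/mol too high. The thermal terms were taken from the uncorrected potential. On that footing this step has a free energy barrier of 4.4 kcal/mol at 298 K and one atmosphere (low modes after Grimme). The free energy of the step at 298 K comes to 1.6 kcal/mol.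

Follow the moving hydrogen first. C3-H3 is 1.18 Å in the first minimum and 1.71 Å at the transition state. On C3-H3 at the saddle point the forecaster said 1.58 Å, which is 0.13 Å too short. At the transition state Pd4-H3 is 1.60 Å, in the second minimum 1.58 Å. For Pd4-H3 at the saddle point the guess, 1.60 Å, equals what was computed.

The carbon framework on the metal shifts along with it. Pd4-C3 runs from 2.35 Å in the first minimum to 2.28 Å in the transition state. In the first minimum Pd4-C6 is 2.05 Å, at the transition state 2.14 Å, in the second minimum 2.29 Å. At the saddle point C6-C3 stands at 1.41 Å; it is 1.50 Å in the first minimum and 1.37 Å in the second minimum.

Last come the chelate arms. In the first minimum Pd4-P1 is 2.25 Å, at the saddle point 2.31 Å, in the second minimum 2.36 Å. Pd4-P2 is 2.34 Å in the first minimum, 2.28 Å in the transition structure and 2.23 Å in the second minimum.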